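`C=CC[N+:6](=[CH2:2])[O-:9].CC(=O)O[CH:8]=[CH2:5]>>C=CC[N:6]1[CH2:2][C@@H:8](OC(C)=O)[CH2:5][O:9]1`

`C=CC[N+:6](=[CH2:2])[O-:9].C1CC1[CH:8]=[CH2:5]>>C=CC[N:6]1[CH2:2][C@H:8](C2CC2)[CH2:5][O:9]1`

Each of the two reactions drawn here, read from left to right, is a 1,3-dipolar cycloaddition of a nitrone to an alkene.

What stays the same in both reactions is the nitrone: a carbon-nitrogen double bond C2-N6, with the positive charge on N6, the negative charge on O9, and an allyl group on N6 that stays untouched. The alkene partner is also built alike at its reacting end: C8 is the substituted alkene carbon and C5 the bare methylene end. The bond changes read the same for both members. C2-C8 forms and O9-C5 forms in the same step. C2-N6 drops to a single bond, and C8-C5 drops to a single bond. The one change is the group on C8. In the acetoxy member the alkene is vinyl acetate, with the acetoxy group joined to C8 through its oxygen. In the cyclopropyl member the alkene is vinylcyclopropane, with a three-membered carbon ring joined to C8 through one ring carbon. In each, the group sits directly on an atom that takes a new bond. The products are isoxazolidines, five-membered rings running N6, C2, C8, C5, O9, with the allyl group on N6 and the acetoxy or cyclopropyl group on C8.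

All barriers here come from one level, B3LYP-D3(BJ)/def2-SVP, in the gas phase; no lower barrier is named where the two lie within 1.0 kcal/mol; both members' barriers are counted from the separated molecules; no structure is optimised anew for the other kind of energy: geometries and harmonic frequencies are those of B3LYP-D3(BJ)/def2-SVP; the free energies are for 298.15 K, each molecule taken as an ideal gas at 1 atm; the free energy, unlike the electronic energy, counts that two separate molecules give up free motion to reach one saddle point.

In electronic energy the barrier is 6.6 kcal/mol for the acetoxy member and 9.1 kcal/mol for the cyclopropyl member: the two lie 2.5 kcal/mol apart, and the acetoxy member has the lower barrier.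

The acetoxy member comes to a barrier of 21.8 kcal/mol in free energy, the cyclopropyl member to one of 23.8 kcal/mol: the two lie 2.0 kcal/mol apart, and the acetoxy member has the lower barrier.

The barriers move by +15.2 kcal/mol for the acetoxy member and by +14.7 kcal/mol for the cyclopropyl member between electronic energy and free energy; with its sign, as the cyclopropyl member's barrier less the acetoxy member's, the gap reads +2.5 kcal/mol and then +2.0 kcal/mol: a move of 0.5 kcal/mol.

With 161 pairs of 208 reactions of this class counted, a single barrier moves by a median of 14.5 kcal/mol, the gap of a pair by a median of 0.5 kcal/mol, signs left aside; eight of ten gaps keep within 0.8 kcal/mol; 97 of the pairs have a gap that is called in electronic energy: in free energy the order is kept in 80 of these, turned round in none and too close to call in 17; this pair is one of those counted.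

As for a further pair of this class, the gap in free energy is usually found within 0.8 kcal/mol of the gap in electronic energy; a single barrier is another matter: its median move, 14.5 kcal/mol, is at least twice the gap's, 0.5 kcal/mol; the 0.8 kcal/mol comes from the spread of the gaps' moves and holds nothing of the error of the harmonic treatment.

With 0.5 kcal/mol, the move of this pair's gap lies within the 0.8 kcal/mol that eight of ten keep; the order of the two holds, with the acetoxy member the lower in electronic energy as in free energy.

How often such an estimate holds was counted on some computed cases of the class; for further cases it may hold less often.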